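`CO[C:5]([CH:9]=[CH2:4])=[CH2:6].O=C[C:1](F)=[CH2:2]`

Start, class, with the ring of six reacting atoms at the saddle point, C1, C2, C4, C9, C5 and C6, and with the reaction that puts them there: `CO[C:5]([CH:9]=[CH2:4])=[CH2:6].O=C[C:1](F)=[CH2:2]>>CO[C:5]1=[CH:9][CH2:4][CH2:2][C@@:1](F)(C=O)[CH2:6]1`.

As drawn, from left to right, this step is a Diels-Alder reaction.

What can you read off the drawing? In `[CH2:4]=[CH:9][C:5](=[CH2:6])OC`, C5 carries the methoxy group, and C4 and C6 are the two methylene ends. In `[CH2:2]=[C:1](F)C=O`, C1 carries the fluorine and the formyl group, and C2 is a methylene end. Which bonds must change? Two bonds form, C4-C2 and C6-C1. C9-C5 rises to a double bond, while C4-C9, C5-C6 and C2-C1 each drop to a single bond. In `CO[C:5]1=[CH:9][CH2:4][CH2:2][C@@:1](F)(C=O)[CH2:6]1`, C1 is joined to both C2 and C6, so the product has a six-membered carbon ring.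

The saddle point, which is exo, and the minima on both sides were optimised at B3LYP-D3(BJ)/def2-SVP. Two questions are open for you now. How high is the barrier, and how far does its value differ from level to level? Here the level is B3LYP-D3(BJ)/def2-SVP in the gas phase, energies are told in electronic energy and a barrier is measured from the separated molecules, save where something else is named.

Take the shifts first. What happens at the level that shares the basis set with the geometry's own level? Going from B3LYP-D3(BJ)/def2-SVP to B3LYP/def2-SVP//B3LYP-D3(BJ)/def2-SVP, in electronic energy in the gas phase, raises the barrier, counted from the separated molecules, by 8.4 kcal/mol. And at the level with another functional and another basis set? Going from B3LYP-D3(BJ)/def2-SVP to PBE0-D3(BJ)/def2-TZVP//B3LYP-D3(BJ)/def2-SVP, in electronic energy in the gas phase, moves the barrier, counted from the separated molecules, by 0.3 kcal/mol: the two values count as about the same.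

Now for the barriers themselves: one set of structures, the saddle point and the minima on both sides as optimised at B3LYP-D3(BJ)/def2-SVP, gives a barrier in electronic energy above the separated molecules in the gas phase of 11.4 kcal/mol at B3LYP-D3(BJ)/def2-SVP, 19.8 kcal/mol at B3LYP/def2-SVP and 11.7 kcal/mol at PBE0-D3(BJ)/def2-TZVP.

Finally, turn to the two ends of the path. What energy separates `COC1=CCC[C@@](F)(C=O)C1` from the two starting molecules? The calculation arrives at a reaction energy of -47.7 kcal/mol at B3LYP-D3(BJ)/def2-SVP in the gas phase, in electronic energy, between the separate, relaxed molecules of the two sides. Next to it stands a reaction energy of -40.8 kcal/mol at B3LYP/def2-SVP//B3LYP-D3(BJ)/def2-SVP in the gas phase, in electronic energy, between the separate, relaxed molecules of the two sides. The remaining entry is a reaction energy of -52.2 kcal/mol at PBE0-D3(BJ)/def2-TZVP//B3LYP-D3(BJ)/def2-SVP in the gas phase, in electronic energy, between the separate, relaxed molecules of the two sides.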